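The dimethylcarbamoyl member: `CN(C)C(=O)[CH2:8][C:3](=O)[CH:1]=[N+:4]=[N-:9]>>CN(C)C(=O)[CH2:8][CH:1]=[C:3]=O.[N:4]#[N:9]`

The 1,3-dioxolan-2-yl member: `O=[C:3]([CH:1]=[N+:4]=[N-:9])[CH2:8]C1OCCO1>>[N:9]#[N:4].O=[C:3]=[CH:1][CH2:8]C1OCCO1`

Each of the two reactions drawn here, read from left to right, is a Wolff rearrangement.

What stays the same in both is the reacting core: a diazo ketone, in which the carbonyl carbon C3 carries the diazo carbon C1 on one side and the methylene carbon C8 on the other. C1 holds one hydrogen and the nitrogen chain N4 and N9, drawn with a plus charge on N4 and a minus charge on N9. In both reactions the C1-N4 bond breaks, and the N4-N9 bond rises to a triple bond as the two nitrogens leave as dinitrogen. The C8-C3 bond breaks, the new C8-C1 bond forms, and the C3-C1 bond rises to a double bond. The one thing changed is the group on C8. In the dimethylcarbamoyl member that group is an amide carbonyl whose nitrogen holds two methyl groups. In the 1,3-dioxolan-2-yl member it is a five-membered ring acetal, joined through the ring carbon between its two oxygens. Either way, the group sits directly on an atom that loses one bond and gains another, and it stays on C8 throughout. The other product is a ketene: C3 ends with double bonds to C1 and to oxygen, and C1 keeps its hydrogen and now holds C8.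

One set of geometries, from B3LYP-D3(BJ)/def2-SVP, serves both kinds of energy, and the harmonic frequencies come from there too; every barrier below is computed at B3LYP-D3(BJ)/def2-SVP in the gas phase; for either member a barrier is the height above the reactant at its lowest located minimum; no lower barrier is named where the two lie within 1.0 kcal/mol; for the free energies every molecule counts as an ideal gas at 1 atm and 298.15 K.

The barriers in electronic energy are 44.8 kcal/mol for the dimethylcarbamoyl member and 44.4 kcal/mol for the 1,3-dioxolan-2-yl member; at 0.4 kcal/mol apart the two are too close to call.

In free energy the calculation gives 39.3 kcal/mol for the dimethylcarbamoyl member and 38.2 kcal/mol for the 1,3-dioxolan-2-yl member; between the two lies a gap of 1.1 kcal/mol, the 1,3-dioxolan-2-yl member being the lower.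

With the change of the kind of energy the dimethylcarbamoyl member's barrier moves by -5.5 kcal/mol and the 1,3-dioxolan-2-yl member's by -6.2 kcal/mol; taken as the 1,3-dioxolan-2-yl member's barrier less the dimethylcarbamoyl member's, the gap is -0.4 kcal/mol in electronic energy and -1.1 kcal/mol in free energy, a move of 0.7 kcal/mol.

Over 65 counted pairs, made of 69 reactions of this class, 5.0 kcal/mol is the median size of a barrier's move and 1.0 kcal/mol that of a gap's; eight of ten gaps move by 1.9 kcal/mol or less; where the gap is called in electronic energy, in 24 pairs, the order holds in free energy in 16, turns in 1 and is too close to call in 7; the class's count takes in this pair too.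

For a further pair of this class, the gap in electronic energy carries over to free energy as it is, within 1.9 kcal/mol in eight cases of ten; a barrier by itself moves by 5.0 kcal/mol in the median, at least twice as far as a gap (1.0 kcal/mol); these numbers are on the change of the kind of energy alone, not on how true the harmonic treatment is.

The gap of this pair moves by 0.7 kcal/mol, which lies within the 1.9 kcal/mol that covers eight cases of ten; the order of the two is too close to call in electronic energy and called in free energy, with the 1,3-dioxolan-2-yl member the lower.

How often such an estimate holds was counted on some computed cases of the class; for further cases it may hold less often.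

Outside that comparison, on the same geometries, the more reliable ωB97M-V/def2-TZVP gives electronic barriers of 34.5 kcal/mol for the dimethylcarbamoyl member and 32.4 kcal/mol for the 1,3-dioxolan-2-yl member. By those values the 1,3-dioxolan-2-yl member has the lower barrier.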